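Two bonds have to break in `CCc1cccc(-[n:1]2[n:2][n:7][c:5](C)[n:3]2)c1>>CCc1cccc([N-:1][N+:3]#[C:5]C)c1.[N:2]#[N:7]`: C5-N7 and N1-N2. No new bond between separate atoms appears in the drawing. The step drawn here, read from left to right, is a loss of dinitrogen from a 2-substituted tetrazole to a nitrile imine. The reactant is a five-membered ring of four nitrogens and one carbon, with a methyl group on the carbon and an ethyl-substituted phenyl ring on a nitrogen. The bond between N2 and N7 stays, and it is drawn triple in `N#N`. The other product, `C[C:5]#[N+:3][N-:1]c1cccc(CC)c1`, keeps N1 on the phenyl ring and N3 between N1 and C5, with a formal negative charge on N1, a formal positive charge on N3 and a triple bond drawn from N3 to C5.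

How high is the saddle point that separates these structures? And how much does that figure depend on what is counted, on the method and on the medium? To fix one number, unless something else is named, barriers are counted from the minimum at the reactant end of the path and given in electronic energy, in the gas phase, at ωB97M-V/def2-TZVP//B3LYP-D3(BJ)/def2-SVP. On that footing, the calculation returns a 47.2 kcal/mol barrier above the minimum at the reactant end of the path, in electronic energy at ωB97M-V/def2-TZVP//B3LYP-D3(BJ)/def2-SVP in the gas phase.

Now the kind of energy. Zero-point energy is the vibrational energy that a molecule retains even in its lowest vibrational state. With that term included, the saddle point stands at a 43.5 kcal/mol barrier above the minimum at the reactant end of the path, in electronic energy with zero-point energy at ωB97M-V/def2-TZVP//B3LYP-D3(BJ)/def2-SVP in the gas phase. Enthalpy brings a 44.2 kcal/mol barrier above the minimum at the reactant end of the path, in enthalpy at ωB97M-V/def2-TZVP//B3LYP-D3(BJ)/def2-SVP in the gas phase. The next kind of energy is free energy, which comes to a 42.7 kcal/mol barrier above the minimum at the reactant end of the path, in free energy (harmonic, 1 atm) at ωB97M-V/def2-TZVP//B3LYP-D3(BJ)/def2-SVP in the gas phase. The other standard state gives a 42.7 kcal/mol barrier above the minimum at the reactant end of the path, in free energy (harmonic, 1 M) at ωB97M-V/def2-TZVP//B3LYP-D3(BJ)/def2-SVP in the gas phase. A separate treatment of the low modes yields a 42.9 kcal/mol barrier above the minimum at the reactant end of the path, in free energy (low modes after Grimme, 1 atm) at ωB97M-V/def2-TZVP//B3LYP-D3(BJ)/def2-SVP in the gas phase. That treatment at the other standard state yields a 42.9 kcal/mol barrier above the minimum at the reactant end of the path, in free energy (low modes after Grimme, 1 M) at ωB97M-V/def2-TZVP//B3LYP-D3(BJ)/def2-SVP in the gas phase.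

What of the method, with the structures held fixed? On the geometries optimised at B3LYP-D3(BJ)/def2-SVP, the saddle point's and those of the minima on both sides, the barrier in electronic energy above the minimum at the reactant end of the path in the gas phase comes to 39.6 kcal/mol at B3LYP-D3(BJ)/def2-SVP, 45.5 kcal/mol at M06-2X/6-311+G(d,p), 48.0 kcal/mol at PBE0-D3(BJ)/def2-SVP, 50.3 kcal/mol at ωB97X-D/def2-SVP and 47.2 kcal/mol at ωB97M-V/def2-TZVP. Each of the other methods can also be set against the one that produced the geometries. For the first comparison, with B3LYP-D3(BJ)/def2-SVP as the reference, M06-2X/6-311+G(d,p)//B3LYP-D3(BJ)/def2-SVP gives a barrier, counted from the minimum at the reactant end of the path, that is 5.9 kcal/mol higher, in electronic energy in the gas phase. The second comparison runs as follows: with B3LYP-D3(BJ)/def2-SVP as the reference, PBE0-D3(BJ)/def2-SVP//B3LYP-D3(BJ)/def2-SVP gives a barrier, counted from the minimum at the reactant end of the path, that is 8.4 kcal/mol higher, in electronic energy in the gas phase. In the third, with B3LYP-D3(BJ)/def2-SVP as the reference, ωB97X-D/def2-SVP//B3LYP-D3(BJ)/def2-SVP gives a barrier, counted from the minimum at the reactant end of the path, that is 10.7 kcal/mol higher, in electronic energy in the gas phase.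

The medium comes last, as a continuum around the molecule, with two solvents and two models for each. For the first solvent, going from the gas phase to a conductor-like polarizable continuum model of acetonitrile at B3LYP-D3(BJ)/def2-SVP, in electronic energy, moves the barrier, counted from the minimum at the reactant end of the path, by 0.9 kcal/mol: the two values count as about the same. Its second model gives this result: going from the gas phase to the SMD (solvation model based on density) continuum model of acetonitrile at B3LYP-D3(BJ)/def2-SVP, in electronic energy, raises the barrier, counted from the minimum at the reactant end of the path, by 1.6 kcal/mol. Turning to the other solvent, going from the gas phase to a conductor-like polarizable continuum model of toluene at B3LYP-D3(BJ)/def2-SVP, in electronic energy, moves the barrier, counted from the minimum at the reactant end of the path, by 0.6 kcal/mol: the two values count as about the same. Its second model completes the set: going from the gas phase to the SMD (solvation model based on density) continuum model of toluene at B3LYP-D3(BJ)/def2-SVP, in electronic energy, raises the barrier, counted from the minimum at the reactant end of the path, by 1.3 kcal/mol.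

Where does the step lead? One calculation arrives at a reaction energy that comes to 18.9 kcal/mol between the minima at the two ends of the path, in electronic energy at B3LYP-D3(BJ)/def2-SVP in the gas phase. Another arrives at a reaction energy that comes to 20.9 kcal/mol between the minima at the two ends of the path, in electronic energy at ωB97M-V/def2-TZVP//B3LYP-D3(BJ)/def2-SVP in the gas phase.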